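`C[C:9](C)=[S+:8][O-:4].C[C:7]#[C:3]c1ccc(Cl)cc1`

Two methyl groups sit on C9 of the left-hand molecule, a carbon doubly bonded to S8. In the right-hand molecule a carbon-carbon triple bond joins C7, which carries a methyl group, to C3, which carries a phenyl ring with a chlorine atom para to the point of attachment. The step as drawn, with its reacting atoms labelled, is `C[C:9](C)=[S+:8][O-:4].C[C:7]#[C:3]c1ccc(Cl)cc1>>C[C:9]1(C)[S:8][O:4][C:7](C)=[C:3]1c1ccc(Cl)cc1`. As drawn, from left to right, this step is a 1,3-dipolar cycloaddition of a sulfine (a thiocarbonyl oxide) to an alkyne. In the left-hand reactant, `C[C:9](C)=[S+:8][O-:4]`, S8 carries a formal positive charge and O4 a formal negative charge, and C9 and O4 are the two ends of a three-atom chain through S8. The right-hand reactant, `C[C:7]#[C:3]c1ccc(Cl)cc1`, is an internal alkyne: neither C3 nor C7 bears a hydrogen atom. The product, `C[C:7]1=[C:3](c2ccc(Cl)cc2)[C:9](C)(C)[S:8][O:4]1`, is one neutral molecule containing a five-membered ring made of C9, S8, O4, C7 and C3. Two bonds form, and each joins an end of the chain to a carbon of the alkyne: C9-C3 is a new carbon-carbon bond to the aryl-bearing carbon, and O4-C7 is a new carbon-oxygen bond to the methyl-bearing carbon. C9-S8 drops to a single bond, which leaves C9 a quaternary carbon. C3-C7, a triple bond on the left, is a double bond on the right. The formal charges on S8 and O4 have no counterpart in the product. The two reaction energies told here are taken between the separate, relaxed molecules of the two sides, as the product side's energy less the reactant side's; throughout this class two molecules become one; everything here is at B3LYP-D3(BJ)/def2-SVP in the gas phase, the geometries and harmonic frequencies too; 298.15 K, every species an ideal gas at 1 atm. The correction of this step is +18.6 kcal/mol: its reaction energy is -55.7 kcal/mol in electronic energy and -37.1 kcal/mol in free energy. By itself the entropy term is +15.8 kcal/mol: of two molecules' translation and rotation only one molecule's is left in the product; the rest of the correction, +2.8 kcal/mol, is zero-point energy and thermal enthalpy. Leaving the class aside and counting all 22,021 computed steps in which two molecules become one, none larger than 28 non-hydrogen atoms, the corrections have their median at +18.1 kcal/mol; +16.1 kcal/mol to +19.7 kcal/mol holds four in five; for a similar step of a class not counted here: add 18.1 kcal/mol to its electronic reaction energy; margin 2.0 kcal/mol. The margin is too narrow for some kinds of joining, though, whose correction is only about 15 kcal/mol. For the 679 steps counted in this class alone the correction has a median of +17.8 kcal/mol and spans +16.3 kcal/mol to +19.2 kcal/mol in four cases of five; this step lies inside that range. The finer rule puts the reaction energy in free energy of a further step of the class at its electronic reaction energy plus 17.8 kcal/mol, margin 1.5 kcal/mol (how far that range reaches from its median); such a margin covers the correction alone and says nothing of how accurate either reaction energy is. For this step the count of molecules alone leads to -37.6 kcal/mol, the calculation to -37.1 kcal/mol: a gap of 0.5 kcal/mol, inside the count's margin of 2.0 kcal/mol. With the class's median instead, -55.7 kcal/mol plus 17.8 kcal/mol makes -37.9 kcal/mol, 0.8 kcal/mol away from the computed -37.1 kcal/mol, inside the class's margin of 1.5 kcal/mol; on this step the rule by the count of molecules is the closer of the two. A basis as small as def2-SVP describes oxidised sulfur poorly. B3LYP-D3(BJ)/def2-SVP puts this step's electronic reaction energy too low: on the same geometries ωB97M-V/def2-TZVP gives -46.8 kcal/mol.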